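Question: for the ring closure of `[CH3:6][C:5](=[O:3])C(=O)[CH:9]=[O:2]` to `C=C1O[C@@H](O)C1=O`, how high is the barrier at each of the levels applied to the same set of optimised structures, and how does each of them stand against the level of the geometry?

The bonds to be made are O2-H6 and O3-C9, both of which form; the one to be given up is C6-H6, which breaks. These follow from the labelled reaction, `O=C([CH:9]=[O:2])[C:5](=[O:3])[CH3:6]>>O=C1[C@H:9]([OH:2])[O:3][C:5]1=[CH2:6]`. In the reactant H6 sits on the methyl carbon C6, next to the ketone carbon C5, and the aldehyde group C9-O2 stands at the other end of the chain of three carbonyl groups. The hydrogen passes from C6 to the aldehyde oxygen O2, while the ketone oxygen O3 binds to the aldehyde carbon C9. Along with this, C6-C5 rises to a double bond, C5-O3 drops to a single bond, and C9-O2 drops to a single bond. The product as drawn is therefore a ring of four atoms that carries a hydroxyl group on C9 and a methylene group outside the ring on C5. At the saddle point the reacting atoms form a ring of six atoms: H6, C6, C5, O3, C9 and O2.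

The saddle point and the minima on both sides were optimised once, and every other level is a single point on those structures. What is open is this. How high is the barrier at the level of the geometry? What does each other level give for it, and for the reaction energy? By how much does each differ from the level of the geometry? A convention comes before any energy: the level is B3LYP-D3(BJ)/def2-SVP in the gas phase and the energies are given in electronic energy, unless something else is named; a barrier is counted from the minimum at the reactant end of the path.

For the barriers, the barrier in electronic energy above the minimum at the reactant end of the path in the gas phase, always with the saddle point and the minima on both sides as optimised at B3LYP-D3(BJ)/def2-SVP, comes to 57.6 kcal/mol at B3LYP-D3(BJ)/def2-SVP, 58.7 kcal/mol at B3LYP/def2-SVP, 61.9 kcal/mol at M06-2X/def2-TZVP and 60.5 kcal/mol at ωB97M-V/def2-TZVP.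

The reaction energies are taken in the same order of levels. The level of the geometry yields a reaction energy of 16.4 kcal/mol in electronic energy between the minima at the two ends of the path at B3LYP-D3(BJ)/def2-SVP in the gas phase. Next stands a reaction energy of 16.1 kcal/mol in electronic energy between the minima at the two ends of the path at B3LYP/def2-SVP//B3LYP-D3(BJ)/def2-SVP in the gas phase. The third entry is a reaction energy of 13.0 kcal/mol in electronic energy between the minima at the two ends of the path at M06-2X/def2-TZVP//B3LYP-D3(BJ)/def2-SVP in the gas phase. The fourth is a reaction energy of 14.4 kcal/mol in electronic energy between the minima at the two ends of the path at ωB97M-V/def2-TZVP//B3LYP-D3(BJ)/def2-SVP in the gas phase.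

Now the shifts of the barrier. Set against B3LYP-D3(BJ)/def2-SVP, B3LYP/def2-SVP//B3LYP-D3(BJ)/def2-SVP raises the barrier, counted from the minimum at the reactant end of the path, by 1.1 kcal/mol, both in electronic energy in the gas phase. Set against B3LYP-D3(BJ)/def2-SVP, M06-2X/def2-TZVP//B3LYP-D3(BJ)/def2-SVP raises the barrier, counted from the minimum at the reactant end of the path, by 4.3 kcal/mol, both in electronic energy in the gas phase. Set against B3LYP-D3(BJ)/def2-SVP, ωB97M-V/def2-TZVP//B3LYP-D3(BJ)/def2-SVP raises the barrier, counted from the minimum at the reactant end of the path, by 2.9 kcal/mol, both in electronic energy in the gas phase.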